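The groups on and beside the reacting atoms can be read straight from the drawing of the reaction, `CN1[CH2:4][C:5](c2ccc([N+](=O)[O-])cc2)=[C:8](C)[CH2:7]1>>Cn1[cH:4][c:5](-c2ccc([N+](=O)[O-])cc2)[c:8](C)[cH:7]1.[H][H]`. The ring nitrogen carries a methyl group and stands between C4 and C7, the two methylene carbons that each give up a hydrogen. C5, next to C4, bears a phenyl ring with a nitro group para to the point of attachment; C8, next to C7, bears a methyl group. C5 and C8 share the one double bond of the five-membered ring in the reactant, and neither of these two carbons carries a hydrogen. As drawn, from left to right, this step is a loss of dihydrogen from a five-membered ring (a 1,4-elimination across the ring).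

Along the ring, C4 and C7 are linked through the nitrogen by one route and through C5 and C8 by the other. The step has one reactant and two products. Two bonds break, H4-C4 and C7-H7, and one bond forms, H4-H7, between the two hydrogens that leave. Each of C4 and C7 keeps its second hydrogen, which carries no label in the reaction. In the carbon frame, C4-C5 rises to a double bond, C8-C7 rises to a double bond, and C5-C8 drops to a single bond. The nitrogen keeps its methyl group, C5 keeps the nitrophenyl group, and C8 keeps its methyl group. New in the product is a pyrrole ring with two double bonds, in which C4 and C7 each bear one hydrogen, and beside it stands a free molecule of dihydrogen.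

The geometries come from B3LYP-D3(BJ)/def2-SVP; the barriers, electronic energies in the gas phase, count from the reactant at its lowest located minimum. At B3LYP-D3(BJ)/def2-SVP this step's barrier is 45.3 kcal/mol, at B3LYP-D3(BJ)/def2-TZVP 46.2 kcal/mol: a move by +0.9 kcal/mol. Eight of ten of the 149 steps of its class computed alike show a move between +0.3 kcal/mol and +1.7 kcal/mol, with a median of +0.9 kcal/mol: this step lies inside that span. Add the class's median to a barrier at B3LYP-D3(BJ)/def2-SVP: in eight of ten or more of these steps the sum lay within 0.8 kcal/mol of the barrier at B3LYP-D3(BJ)/def2-TZVP; on a next step of the class allow for as much. Held against this step: the sum, 46.2 kcal/mol, lies 0.0 kcal/mol from the barrier at B3LYP-D3(BJ)/def2-TZVP, 46.2 kcal/mol: inside the allowance.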